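How far along its path has this step come at its saddle point, and where does that place it among the steps of its class?

The groups at the reacting atoms can be read off the two molecules. In the azide `C[Si](C)(C)[N:3]=[N+:7]=[N-:1]`, N3 carries a silicon atom with three methyl groups, a trimethylsilyl group, while N7 in the middle of the nitrogen chain and N1 at its free end carry no substituent. In the alkene `C[C:8](C#N)=[CH2:5]`, C8 carries a methyl group and a cyano group, and C5 at the other end of the double bond is a methylene end with two hydrogens. The reaction as drawn is `C[Si](C)(C)[N:3]=[N+:7]=[N-:1].C[C:8](C#N)=[CH2:5]>>C[Si](C)(C)[N:3]1[N:7]=[N:1][C@@:8](C)(C#N)[CH2:5]1`. As drawn, from left to right, this step is a 1,3-dipolar cycloaddition of an azide to an alkene.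

Two new bonds are drawn, and each joins an end of the nitrogen chain to a carbon of the alkene. N3-C5 forms between the silylated nitrogen and the methylene end. N1-C8 forms between the free terminal nitrogen and the carbon that holds the methyl and cyano groups. N3-N7 drops to a single bond, and C5-C8 drops to a single bond. N7-N1 is drawn as a double bond on both sides of the arrow. No bond is drawn as breaking: every atom of the two molecules stays in the one product `C[Si](C)(C)[N:3]1[N:7]=[N:1][C@@:8](C)(C#N)[CH2:5]1`. The azide is drawn with a formal positive charge on N7 and a formal negative charge on N1, and the product is drawn with neither.

The product is a ring of five atoms, in the order N3, N7, N1, C8, C5. The trimethylsilyl group stays on N3, which now has three bonds: to silicon, to N7 and to C5. C8 now has four bonds, to the methyl carbon, to the cyano carbon, to N1 and to C5, and it is drawn with a defined configuration. C5 remains a methylene, now lying between N3 and C8. The cyano group stays outside the ring, its triple bond drawn alike on both sides of the arrow. At the saddle point the reacting atoms N3, N7, N1, C8 and C5 form a ring of five atoms.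

Energies are electronic, at B3LYP-D3(BJ)/def2-SVP in the gas phase, counted from the complex of the two partners; how far a bond has come means the share made of its change in Wiberg bond order between the path's two ends. 25.1 kcal/mol is the barrier, -7.9 kcal/mol the reaction energy. At the saddle point N3-C5 measures 2.00 Å (bond order 0.44) and N1-C8 measures 2.21 Å (bond order 0.33). 40%: so far, on the mean, the two forming bonds have come at the saddle point; over 434 steps of the class, computed alike, the median is 35%, and the middle eight tenths run from 26% to 39%: this step lies at the upper edge of that span, within a point of its end. Up to a reaction energy of -21.0 kcal/mol, their median, these steps make up the more downhill half, with saddle points at a median of 34%; the other half at 37%: in this class the bonds have come less far at the saddle points of the more downhill steps; this step is of the less downhill half. Over 87 classes computed alike the classes' saddle points lie at a median of 27% in the most downhill third of the classes, by their median reaction energies (-107.9 kcal/mol to -31.5 kcal/mol), of 39% in the middle third and of 51% in the third at the uphill end (-9.5 kcal/mol to +39.7 kcal/mol); this step's class, at -21.0 kcal/mol, stands in the middle third; for related steps textbooks know this direction, the more downhill the earlier the saddle point, as the Hammond postulate. Within 9 points of the median of this step's class: there lie eight of ten or more of its steps, and so much a next step of the class has to allow for; less far the more downhill that next step is.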